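The reactant `C[C:2]1(C)[C:3](=N)[C:9](C)(C)[C:7]1=O` is a four-membered carbon ring. Two of its corners, C2 and C9, each carry two methyl groups. The other two corners stand opposite each other: C7 is the carbon of a ketone and C3 is the carbon of an imine. Every ring bond therefore joins a dimethyl-bearing carbon to a carbon with a double bond to a heteroatom. In the step considered, `C[C:2]1(C)[C:7](=O)[C:9](C)(C)[C:3]1=N>>C[C:2](C)=[C:7]=O.C[C:9](C)=[C:3]=N`, the ring is cut into two pieces. C2-C3 breaks and C9-C7 breaks, and no new bond forms. The bond C2-C7 rises to a double bond in `CC(C)=C=O`, and C9-C3 rises to a double bond in `CC(C)=C=N`. Each product has a central carbon that is doubly bonded on both sides, to a dimethyl-bearing carbon and to its heteroatom.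

From the structures alone a forecaster reasoned as follows. It reasoned that two sigma bonds are traded for two weaker cumulated pi bonds, so that the splitting should cost energy and the transition state should be late. For the sequence the forecaster pictured the reverse reaction, in which C9 of the nitrogen fragment would attack C7 of the oxygen fragment. The bond C9-C7 would then be the first to form in that direction, and it should be the last to break in this one. The forecaster expected C2-C3 to lengthen first, with cationic character at C3 that nitrogen would support and enolate-like character at C2 that the carbonyl group would support. It expected a single transition state, yet it thought that the path would run in two stages. The methyl groups were thought to bring the barrier down, and on that reasoning the forecaster guessed a value for a ring with four such substituents.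

Two conventions are needed to follow the path. For bonding, the charges are IAO charges and the bond orders are of Wiberg's kind, in the IAO basis. For energies, unless something else is named, an energy here is an electronic energy at B3LYP-D3(BJ)/def2-SVP in the gas phase, and a barrier is counted from the minimum at the reactant end of the path.

The place to look near the reactant end is the pair of ring bonds that must go: at 25% of the stretch of the path in which the bonds change the electronic energy at B3LYP-D3(BJ)/def2-SVP in the gas phase is 41.6 kcal/mol above the minimum at the reactant end of the path, with C2-C3 at 2.10 Å (bond order 0.57), C9-C7 at 1.54 Å (0.89). What remains to be asked is where each of the two bonds stands once the top of the path has been passed. There, at 76% of that stretch the energy is 51.5 kcal/mol, with C2-C3 at 2.85 Å (bond order 0.05), C9-C7 at 1.90 Å (0.46).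

How are the two cleavages ordered? The blind forecast that C2-C3 would change before C9-C7 along the path holds: along the path C9-C7 lags behind C2-C3. Concerning the number of stages, the forecast that the path would run in two stages does not hold: the path has a single stage. As for the place of the saddle point along the bond changes, the forecast that the transition state would be late holds: judged by how far the bond changes have come, the transition state is late.

The height of the climb is the remaining question. The path's own top corresponds to a barrier of 52.1 kcal/mol in electronic energy above the minimum at the reactant end of the path at B3LYP-D3(BJ)/def2-SVP in the gas phase. A single-point energy on the same geometries yields a barrier of 59.3 kcal/mol in electronic energy above the minimum at the reactant end of the path at ωB97M-V/def2-TZVP//B3LYP-D3(BJ)/def2-SVP in the gas phase. Against the path's own value, the blind forecast of 50.0 kcal/mol for the barrier in electronic energy above the minimum at the reactant end of the path at B3LYP-D3(BJ)/def2-SVP in the gas phase came out 2.1 kcal/mol too low.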